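I start at the reactant end, with the structures as drawn. The whole step is `[CH:6]#[N+:9][NH-:1].Fc1c(F)c(F)c(C[C:4]#[CH:7])c(F)c1F>>Fc1c(F)c(F)c(C[c:4]2[cH:6][n:9][nH:1][cH:7]2)c(F)c1F`.

One partner is `[CH:6]#[N+:9][NH-:1]`. It is a chain of three atoms. C6 carries one hydrogen and a triple bond to N9. N9 carries the plus charge and a single bond to N1. N1 carries one hydrogen and the minus charge. C6 and N1 are the two ends of this chain.

The other partner is `Fc1c(F)c(F)c(C[C:4]#[CH:7])c(F)c1F`. C7 is the terminal carbon and carries one hydrogen. C4 is joined to C7 by a triple bond. C4 also carries a methylene group. That methylene group is joined to a six-membered carbon ring with five fluorines. This ring is drawn alike on both sides, so I set it aside.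

Now the other side: `Fc1c(F)c(F)c(C[c:4]2[cH:6][n:9][nH:1][cH:7]2)c(F)c1F`. I compare the two drawings. Two bonds form: C6-C4 and N1-C7. These are the bonds I follow. The chain closes across C4 and C7. I walk round the new ring: C4, C6, N9, N1, C7, and back to C4. That makes five atoms. N1 keeps its hydrogen. C6 and C7 keep theirs. N9 carries none. The plus and minus charges are gone from the drawing. Every atom of both partners stands in the product.

As drawn, from left to right, this step is a 1,3-dipolar cycloaddition of a nitrile imine to an alkyne.

Now I fix my terms. Bond orders are Wiberg bond orders in the IAO basis. Energies come next. Unless something else is named, barriers are counted from the complex of the two partners and given in electronic energy, in the gas phase, at B3LYP-D3(BJ)/def2-SVP. The path has a single stage.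

Where does the transition state lie? The transition state comes at 22% of the stretch of the path in which the bonds change.

How far have the bond changes come at the transition state? Judged by how far the bond changes have come at the transition state, 17% on average (under 40% early, over 60% late), the transition state is early; the per cent of the stretch says where it lies on the way, which is another measure.

I turn to the atoms C6 and C4, and to N1 and C7. At 22% of the stretch of the path in which the bonds change, the electronic energy at B3LYP-D3(BJ)/def2-SVP in the gas phase is 10.7 kcal/mol above the complex of the two partners, with C6-C4 at 2.33 Å (bond order 0.23), N1-C7 at 2.39 Å (0.21).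

How high is the barrier? The calculation gives a barrier of 10.7 kcal/mol in electronic energy above the complex of the two partners at B3LYP-D3(BJ)/def2-SVP in the gas phase. Beside it stands a barrier of 12.1 kcal/mol in electronic energy above the complex of the two partners at ωB97M-V/def2-TZVP//B3LYP-D3(BJ)/def2-SVP in the gas phase.

Then I return to C6-C4 and N1-C7. At 99% of the stretch of the path in which the bonds change, the electronic energy at B3LYP-D3(BJ)/def2-SVP in the gas phase is 92.2 kcal/mol below the complex of the two partners, with C6-C4 at 1.45 Å (bond order 1.25), N1-C7 at 1.43 Å (1.20). From the point at 99% of that stretch the energy has 14.9 kcal/mol yet to fall to the minimum at the product end of the path. The computed step has a reaction energy that comes to -107.1 kcal/mol in electronic energy between the minima at the two ends of the path at B3LYP-D3(BJ)/def2-SVP in the gas phase.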